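Start with the groups that sit on the reacting atoms, and read them off this reaction: `O=[C:9]=[CH:7]Br.CC(C)(C)[CH:5]=[O:3]>>CC(C)(C)[C@H:5]1[C@H:7](Br)[C:9](=O)[O:3]1`. What do you see on the left? You see two molecules, and one of them is a ketene. In it, C7 carries one hydrogen and a bromine atom and is doubly bonded to C9, and C9 is doubly bonded in turn to an oxygen atom. The other molecule is an aldehyde. There, C5 carries one hydrogen and a tert-butyl group and is doubly bonded to O3.

Now look at the right-hand side. What has joined to what? You will find C7 bonded to C5, and O3 bonded to C9, and those are the two bonds that form. Walk round the ring of the product: C5 to C7, C7 to C9, C9 to O3, and O3 back to C5. That walk takes you through four atoms, so the product is a four-membered ring, a lactone. The bromine atom stays on C7, the tert-butyl group stays on C5, and C9 keeps its double bond to the oxygen atom outside the ring. Both C5 and C7 now carry four different groups, and the product is drawn with the configuration marked at each of them. Is anything lost along the way? Nothing is: every atom on the left stands on the right, and the two molecules have simply become one.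

How high is the barrier to joining them?

Each number in a solvent rests on single points at the gas-phase geometries, in electronic energy at B3LYP-D3(BJ)/def2-SVP, and is set against the gas phase; the barrier is counted from the complex of the two partners; up to 0.5 kcal/mol counts as about the same. For this step the calculation finds a barrier of 19.3 kcal/mol in the gas phase. Acetonitrile lowers the barrier by 2.8 kcal/mol in the conductor-like model and lowers it by 3.5 kcal/mol in SMD. Toluene lowers the barrier by 1.4 kcal/mol in the conductor-like model and lowers it by 1.6 kcal/mol in SMD. Of the two solvents in the conductor-like model, acetonitrile gives the lower barrier, by 1.4 kcal/mol. The charges are IAO charges. The labelled atoms are C5, the aldehyde carbon with the tert-butyl group; O3, the aldehyde oxygen; C7, the ketene carbon with the bromine atom; and C9, the ketene carbon with the oxygen atom; at them C7-C5 and C9-O3 form, while C7-C9 and C5-O3 each drop to a single bond. Signs aside, the labelled atoms bear about as much charge at the transition state as at the reactant end of the path. Take 100 steps computed alike whose labelled atoms bear about as much charge, signs aside, at the transition state: acetonitrile in the conductor-like model lowers the barrier in 55 of them, leaves it about the same in 33 and raises it in 12; this step is among the 55 with the lower barrier; in SMD acetonitrile lowers this step's barrier.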